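The bonds to break in `CC[n:8]1[n:3][c:5](-c2ccncc2)[o:4][c:9]1=O>>CC[N-:8][N+:3]#[C:5]c1ccncc1.O=[C:9]=[O:4]` are C5-O4 and N8-C9, and the drawing makes no new bond between atoms that started apart. There is one starting molecule and two products, so this is a plain fragmentation with no partner to add. The starting material is built on a five-membered ring, which runs N8, N3, C5, O4, C9 and back to N8, with three heteroatoms in it and a carbonyl group at C9. Two ring positions carry a substituent. N8 has an ethyl group. C5 has a six-membered pyridine ring, joined through the ring carbon opposite the pyridine nitrogen, and that nitrogen is not one of the labelled atoms. N3 has no substituent. The two cuts lift C9, O4 and the carbonyl oxygen away as carbon dioxide, in which C9-O4 rises to a double bond. The other product is an open chain: C5-N3 is now a triple bond, N3 bears a formal positive charge, and N8, with two neighbours, bears a formal negative charge.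

The numbers of 47 reactions of our own computing, each, as drawn, a loss of carbon dioxide from a 1,3,4-oxadiazol-2(3H)-one to a nitrile imine, stand together on a card (a summary in numbers, counted over reactions of one class) of this reaction's class; without exception they start from a 3-methyl-1,3,4-oxadiazol-2-one with an aryl or hetaryl group at position 5, a 3-ethyl-1,3,4-oxadiazol-2-one with an aryl or hetaryl group at position 5, or a 5-methyl-1,3,4-oxadiazol-2-one with an aryl or hetaryl group on nitrogen 3. Measured from the minimum at the reactant end of the path, every barrier here is an electronic energy at ωB97M-V/def2-TZVP//B3LYP-D3(BJ)/def2-SVP in the gas phase. The card's barriers: median 60.2 kcal/mol; eight in ten from 58.5 kcal/mol to 62.3 kcal/mol. The card's test on itself: each member is left out in turn and given the median of the others; the mean absolute error is 1.3 kcal/mol, and 79% of the estimates lie within two kcal/mol. This reaction's own estimate, made without it, is 60.1 kcal/mol. The calculation on this reaction itself puts the barrier at 62.0 kcal/mol. The range of eight in ten of the card's barriers has this one inside it. Estimate and calculation lie 1.9 kcal/mol apart, the estimate too low; on the mean the card errs by 1.3 kcal/mol, so this miss is the larger. At the saddle point, C5-O4 spans 2.28 Å to 2.48 Å over the card's middle eight tenths, is estimated at 2.46 Å and calculated at 2.46 Å; N8-C9 spans 1.66 Å to 1.77 Å over the card's middle eight tenths, is estimated at 1.68 Å and calculated at 1.68 Å.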